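`CO/[CH:7]=[CH:6]/[CH:8]=[CH2:4].O=C[C:5]#[C:9]c1ccccc1`

Start with the groups. On the open-chain partner, C7 carries a methoxy group and C4 is a bare methylene end, with C6 and C8 between them. On the alkyne, C5 carries the aldehyde group and C9 carries the phenyl ring.

As drawn: `CO/[CH:7]=[CH:6]/[CH:8]=[CH2:4].O=C[C:5]#[C:9]c1ccccc1>>CO[C@H:7]1[CH:6]=[CH:8][CH2:4][C:5](C=O)=[C:9]1c1ccccc1`

Reading across the arrow, C4-C5 forms and C7-C9 forms, so a six-membered carbon ring closes. C8-C6 rises to a double bond, while C4-C8 and C6-C7 each drop to a single bond. C5-C9 is drawn triple on the left and double on the right. In the product, C7 is a saturated carbon holding the methoxy group, and the aldehyde group and the phenyl ring stay on C5 and C9.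

The step drawn here, read from left to right, is a Diels-Alder reaction with an alkyne as the dienophile.

Turning an acyl group about its bond to the alkyne carbon can give more than one saddle point, and only one of them is given here, so its barrier is not shown to be the lowest; a check of eight reactions of amide, aldehyde, trifluoromethyl ketone and diester alkynes (b3lyp-d3bj with def2-svp, up to five starts each) found two to four, the two lowest about the same in height on six, close on two.

From the structures, the forecaster reasoned that the methoxy group would lift the filled frontier orbital of the diene and build up charge at C4. It reasoned that C4 should pair with C5 next to the aldehyde group, mistaking C5 for the electron-depleted end of the alkyne, which is in fact the far carbon, C9. On that premise, the pairing should give a polarised, asynchronous transition state. Bending the linear alkyne carbons and bringing the diene into its cisoid form should take some of that advantage back. It expected a barrier somewhat below that of an unactivated diene and alkyne pair.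

The forecaster reasoned that turning two pi bonds into two sigma bonds should be strongly exothermic. It thought that the conjugated double bond left between C5 and C9 should add to the gain. It expected the lost conjugation between the methoxy group and the diene to cost something.

Now for the energies. Here the level is ωB97M-V/def2-TZVP//B3LYP-D3(BJ)/def2-SVP in the gas phase, energies are told in electronic energy and a barrier is measured from the separated molecules, save where something else is named.

The calculation finds an 18.7 kcal/mol barrier above the separated molecules, in electronic energy at ωB97M-V/def2-TZVP//B3LYP-D3(BJ)/def2-SVP in the gas phase. For the climb, the blind forecast of 22.0 kcal/mol for the barrier in electronic energy above the separated molecules at ωB97M-V/def2-TZVP//B3LYP-D3(BJ)/def2-SVP in the gas phase came out 3.3 kcal/mol too high.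

What do the same geometries give under other methods? The barrier in electronic energy above the separated molecules in the gas phase, always with the saddle point and the minima on both sides as optimised at B3LYP-D3(BJ)/def2-SVP, comes to 10.4 kcal/mol at B3LYP-D3(BJ)/def2-SVP, 15.1 kcal/mol at B3LYP-D3(BJ)/def2-TZVP, 14.5 kcal/mol at M06-2X/6-31G(d), 18.2 kcal/mol at M06-2X/def2-TZVP and 18.7 kcal/mol at ωB97M-V/def2-TZVP.

Set against the geometry's own level, each one can be read as a shift. First, in electronic energy in the gas phase, the change from B3LYP-D3(BJ)/def2-SVP to B3LYP-D3(BJ)/def2-TZVP//B3LYP-D3(BJ)/def2-SVP raises the barrier, counted from the separated molecules, by 4.7 kcal/mol. Next, in electronic energy in the gas phase, the change from B3LYP-D3(BJ)/def2-SVP to M06-2X/6-31G(d)//B3LYP-D3(BJ)/def2-SVP raises the barrier, counted from the separated molecules, by 4.1 kcal/mol. And in electronic energy in the gas phase, the change from B3LYP-D3(BJ)/def2-SVP to M06-2X/def2-TZVP//B3LYP-D3(BJ)/def2-SVP raises the barrier, counted from the separated molecules, by 7.8 kcal/mol.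

Where does the step lead? The step ends with a -57.1 kcal/mol reaction energy between the minima at the two ends of the path, in electronic energy at ωB97M-V/def2-TZVP//B3LYP-D3(BJ)/def2-SVP in the gas phase. The path also carries a -54.5 kcal/mol reaction energy between the minima at the two ends of the path, in electronic energy at B3LYP-D3(BJ)/def2-SVP in the gas phase. The calculation adds a -60.2 kcal/mol reaction energy between the separate, relaxed molecules of the two sides, in electronic energy at ωB97M-V/def2-TZVP//B3LYP-D3(BJ)/def2-SVP in the gas phase. The blind forecast of -46.0 kcal/mol for the reaction energy in electronic energy between the separate, relaxed molecules of the two sides at ωB97M-V/def2-TZVP//B3LYP-D3(BJ)/def2-SVP in the gas phase came out 14.2 kcal/mol too high.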